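What stands on the reacting atoms? In the dipole `N#C[C:4]#[N+:7][O-:3]` the carbon C4 carries a cyano group and is joined through N7 to the oxygen O3, which bears the negative formal charge while N7 bears the positive one. In the alkene `CC[C:9](C(=O)OC)=[CH2:6]` the carbon C9 carries an ethyl group and a methyl ester group, and C6 is a plain methylene end.

Which bonds must change? The product `CC[C@:9]1(C(=O)OC)[O:3][N:7]=[C:4](C#N)[CH2:6]1` holds a ring of five atoms. To reach it, C4-C6 forms and O3-C9 forms. C4-N7 drops to a double bond, and C6-C9 drops to a single bond. At the saddle point the reacting atoms form a ring of five atoms, and the ester carbonyl group is s-cis to the reacting C6-C9 double bond.

What would one expect for the climb? The forecaster reasoned that the cyano group should make the dipole electrophilic and reactive. It reasoned that the ester also pulls electrons, so that the two partners would be poorly paired. The forecaster thought the dipole reactive enough by its nature that the climb should stay low all the same. The ethyl group on C9 was expected to add somewhat to it.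

And for the energy of reaction? The forecaster argued that two pi bonds would be traded for two sigma bonds and that a high-lying dipole would be used up, so that much energy should be set free. It thought that the new quaternary carbon would take a part of this back.

How are the energies counted? Throughout, the level is ωB97M-V/def2-TZVP//B3LYP-D3(BJ)/def2-SVP in the gas phase and the energies are given in electronic energy, unless something else is named; a barrier is counted from the separated molecules.

How high is the saddle point? The calculation finds a barrier in electronic energy above the separated molecules at ωB97M-V/def2-TZVP//B3LYP-D3(BJ)/def2-SVP in the gas phase that comes to 10.0 kcal/mol. The blind forecast of 10.0 kcal/mol for the barrier in electronic energy above the separated molecules at ωB97M-V/def2-TZVP//B3LYP-D3(BJ)/def2-SVP in the gas phase is exactly the calculated value and counts as a hit.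

Where does the product lie? The ring closure comes with a reaction energy in electronic energy between the separate, relaxed molecules of the two sides at ωB97M-V/def2-TZVP//B3LYP-D3(BJ)/def2-SVP in the gas phase that comes to -52.1 kcal/mol. On this quantity, the blind forecast of -46.0 kcal/mol for the reaction energy in electronic energy between the separate, relaxed molecules of the two sides at ωB97M-V/def2-TZVP//B3LYP-D3(BJ)/def2-SVP in the gas phase lies 6.1 kcal/mol over the calculated value.

What do the vibrations change? With the zero-point term, going from electronic energy to electronic energy with zero-point energy at B3LYP-D3(BJ)/def2-SVP in the gas phase moves the barrier, counted from the separated molecules, by 0.1 kcal/mol, which counts as about the same. One kind further on, going from electronic energy to enthalpy at B3LYP-D3(BJ)/def2-SVP in the gas phase moves the barrier, counted from the separated molecules, by 0.3 kcal/mol, which counts as about the same.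

What does the free energy do? Here going from electronic energy to free energy (harmonic, 1 atm) at B3LYP-D3(BJ)/def2-SVP in the gas phase raises the barrier, counted from the separated molecules, by 11.1 kcal/mol, and the result is a barrier in free energy (harmonic, 1 atm) above the separated molecules at ωB97M-V/def2-TZVP//B3LYP-D3(BJ)/def2-SVP in the gas phase that comes to 21.1 kcal/mol.

How are the low modes treated? With the other treatment the same saddle point has a barrier in free energy (low modes after Grimme, 1 atm) above the separated molecules at ωB97M-V/def2-TZVP//B3LYP-D3(BJ)/def2-SVP in the gas phase that comes to 21.8 kcal/mol.

Which standard state applies? The standard state of a free energy for dissolved species is a fixed molar concentration of each species, in place of a fixed pressure of gas. Quoted that way, the harmonic treatment yields a barrier in free energy (harmonic, 1 M) above the separated molecules at ωB97M-V/def2-TZVP//B3LYP-D3(BJ)/def2-SVP in the gas phase that comes to 19.2 kcal/mol.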